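Which bonds must be made and broken in `CO[C@@H:4]1[CH:3]=[C:7](O[Si](C)(C)C)[C:5]1=O>>CO/[CH:4]=[CH:3]/[C:7](O[Si](C)(C)C)=[C:5]=O`, what stands at the reacting atoms, and how high is the barrier of this step?

The step drawn here, read from left to right, is an electrocyclic ring opening of a cyclobutenone to a vinylketene.

C5-C4 breaks, and it is the one bond lost. No bond forms between two atoms that are apart in the reactant. C3-C4 rises to a double bond, C5-C7 rises to a double bond, and C7-C3 drops to a single bond. These changes lie among four carbon atoms, and those four atoms make up the four-membered ring of the reactant.

Read round that ring, the atoms run C4, C3, C7, C5. C5 is the carbonyl carbon: it bears its oxygen by a double bond and is joined to C4 and to C7. C7 bears a trimethylsilyloxy group and is doubly bonded to C3. C3 bears one hydrogen. C4 bears a methoxy group and one hydrogen, and it is the one stereocentre of the molecule. The bond that breaks therefore joins the carbonyl carbon to the carbon that holds the methoxy group. The silicon atom, its three methyl groups and the methyl group of the methoxy group take no part in the bond changes.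

The product is an open chain with no ring. New in it is the ketene unit, where C5 bears C7 and its oxygen, each by a double bond, and the alkene C3-C4, drawn trans, with the methoxy group on C4 across from C7 on C3. C4 is no longer a stereocentre.

Counted from the reactant at its lowest located minimum: electronic energies, gas phase, geometries from B3LYP-D3(BJ)/def2-SVP throughout.

The barrier of this step: 30.9 kcal/mol at M06-2X/def2-TZVP; 31.9 kcal/mol at ωB97M-V/def2-TZVP; the move, +1.0 kcal/mol.

The class's own record, 578 steps computed alike: a median move of +0.8 kcal/mol, eight of ten from +0.4 kcal/mol to +1.2 kcal/mol: this step lies inside that span.

For a next step of this class computed alike: add the class's median to the barrier at M06-2X/def2-TZVP and allow for 0.4 kcal/mol: so near the sum came to the barrier at ωB97M-V/def2-TZVP in eight of ten or more of these steps.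

On this step itself 30.9 kcal/mol with the median added gives 31.7 kcal/mol, 0.2 kcal/mol from the 31.9 kcal/mol at ωB97M-V/def2-TZVP: within that allowance.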